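`[CH:1]#[N+:3][NH-:9].CC(=O)N(C)[C:8](C)=[CH2:2]`

Two bonds have to be made here, C1-C2 and N9-C8: `[CH:1]#[N+:3][NH-:9].CC(=O)N(C)[C:8](C)=[CH2:2]>>CC(=O)N(C)[C@@:8]1(C)[NH:9][N:3]=[CH:1][CH2:2]1`. No bond has to break outright. As drawn, from left to right, this step is a 1,3-dipolar cycloaddition of a nitrile imine to an alkene.

The three-atom partner is `[CH:1]#[N+:3][NH-:9]`, a chain of C1, N3 and N9. C1 is a carbon with one hydrogen, joined to N3 by a triple bond. N3 carries the formal positive charge and has no hydrogen. N9 carries the formal negative charge and one hydrogen, and it hangs on N3 by a single bond.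

The two-atom partner is `CC(=O)N(C)[C:8](C)=[CH2:2]`, with its double bond between C2 and C8. C2 is a bare methylene end with two hydrogens and nothing else. C8 is the substituted end: it carries a methyl group and the amide nitrogen, and that nitrogen in turn carries a methyl group and an acetyl group.

The pairing as drawn: the carbon end of the chain, C1, goes to the methylene end, C2, and the nitrogen end, N9, goes to the substituted end, C8. C1-N3 drops to a double bond and C2-C8 drops to a single bond. N3-N9 is drawn single on both sides, and the formal charges on N3 and N9 are gone in the product.

The product `CC(=O)N(C)[C@@:8]1(C)[NH:9][N:3]=[CH:1][CH2:2]1` is new in its five-membered ring. C1 keeps its one hydrogen, N9 keeps its hydrogen, C2 is now a ring methylene, and C8 is a ring carbon bearing the methyl group and the amide nitrogen, drawn with one configuration.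

Gas phase, electronic energies, barriers from the separated molecules; the geometries come from B3LYP-D3(BJ)/def2-SVP.

-6.4 kcal/mol: by so much this step's barrier moves from B3LYP/def2-SVP, 12.4 kcal/mol, to B3LYP-D3(BJ)/def2-SVP, 6.0 kcal/mol.

The class's own record, 173 steps computed alike: a median move of -6.6 kcal/mol, eight of ten from -7.9 kcal/mol to -5.7 kcal/mol: this step lies inside that span.

The barrier at B3LYP/def2-SVP with the class's median added came within 1.3 kcal/mol of the barrier at B3LYP-D3(BJ)/def2-SVP in eight of ten or more of these steps: allow for as much on a next step of the class.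

On this step itself 12.4 kcal/mol with the median added gives 5.8 kcal/mol, 0.2 kcal/mol from the 6.0 kcal/mol at B3LYP-D3(BJ)/def2-SVP: within that allowance; without the median added the miss is 6.4 kcal/mol; this step is one of the 173 steps counted.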